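`CC(N1C([N:7](CC1)[C@H:5]1[CH2:6][CH2:4][C@@H:8]([C:2](Nc2ccc(-c3cc(F)cc(c3)F)cn2)=O)[CH2:3][CH2:1]1)=O)C`

The part that moves is the six-membered carbon ring C5-C6-C4-C8-C3-C1, shown here in the whole molecule: `CC(N1C([N:7](CC1)[C@H:5]1[CH2:6][CH2:4][C@@H:8]([C:2](Nc2ccc(-c3cc(F)cc(c3)F)cn2)=O)[CH2:3][CH2:1]1)=O)C`. What happens here is a cyclohexane ring passing out of its chair. Two groups ride on this ring, at opposite corners. C5 carries N7, a nitrogen of a five-membered cyclic urea, and the second nitrogen of that urea holds an isopropyl group. C8 carries C2, the carbonyl carbon of an amide. The amide nitrogen leads to a pyridine ring, and that pyridine bears a phenyl ring with a fluorine at each meta position. The four remaining ring carbons, C1, C3, C4 and C6, hold hydrogens alone, and they link the two substituted corners along both sides of the ring. Both geometries and energies were obtained with the neural network potential OrbMol v2. Keep both groups in view as you follow the ring.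

The drawing marks the stereocentres at C5 and C8 and stops there, leaving several things open. Which of the two groups stands axial in the starting chair, and which stands equatorial? Does a chair with that arrangement have to be the ring's best chair? What shape does the ring reach when it leaves? How much does its pucker change along the way? What does the trip cost in energy, and how far up does it end?

The chair is the one in which N7 on C5 is axial and C2 on C8 is equatorial. From the chair the ring moves to a twist-boat. The total pucker of the ring goes from 0.55 Å in the chair to 0.58 Å at the transition state and to 0.78 Å in the twist-boat. Counting starts at the first minimum, with gas-phase electronic energy. The ring crosses an 8.7 kcal/mol barrier on its way out of the chair. The barrier belongs to one starting conformer. The second minimum sits 2.9 kcal/mol above the first, and the twist-boat needs 5.8 kcal/mol for the reverse step. The potential aims to copy ωB97M-V with def2-TZVPD. A chair with an axial group need not be the lower of the ring's two chairs. Other ways out of this chair, and the other chair, were not computed.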